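How much does the barrier of this azide and alkyne addition change when the group on the methylene next to the alkyne is swapped?

Good question, and it helps to start from the drawing: `C[N:6]=[N+:9]=[N-:3].Fc1ccccc1C[C:2]#[CH:5]>>C[n:6]1[n:9][n:3][c:2](Cc2ccccc2F)[cH:5]1`. In the azide `C[N:6]=[N+:9]=[N-:3]` a methyl group sits on N6, N9 stands in the middle and N3 is the terminal nitrogen. In the alkyne `[CH:5]#[C:2]Cc1ccccc1F` C5 carries a hydrogen, while C2 carries a methylene group, and that methylene bears a 2-fluorophenyl ring.

All four members share this azide and the same two new bonds: N6-C5 forms and N3-C2 forms. The ring of the product `C[n:6]1[cH:5][c:2](Cc2ccccc2F)[n:3][n:9]1` has five atoms, three of them nitrogen. The members differ only in what the methylene bears. The alkyne `[CH:5]#[C:2]Cc1ccccc1Cl` has a 2-chlorophenyl ring, with the chlorine on the ring carbon next to the one bound to the methylene, the place where the 2-fluorophenyl member has its fluorine. The alkyne `[CH:5]#[C:2]Cc1ccc(F)cc1` has a 4-fluorophenyl ring, with the fluorine opposite that attachment. The alkyne `[CH:5]#[C:2]CC(C)(C)C` has a tert-butyl group. That gives three members with a halogen on an aryl ring and one without a ring, and in every case the varied group stands one saturated carbon away from C2.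

Before any number, here is a blind forecast from the structures. The forecaster expected the tert-butyl group to release electrons and to weaken the main interaction with the azide. It thought that the branching near C2 would add resistance to the approaching azide. It judged that this member would have the highest barrier. The forecaster expected the three halogenated rings to withdraw electron density and to improve the match between alkyne and azide. It reasoned that the halogens of the two ortho rings would reach C2 more effectively than the remote para halogen. It judged that the 2-fluorophenyl member would have the lowest barrier because its ring would withdraw most strongly at short range. It thought that the 2-chlorophenyl member would come second. The 4-fluorophenyl member should come third because its halogen would be remote from C2.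

Now we need energies, and their convention comes first. The level here is ωB97M-V/def2-TZVP//B3LYP-D3(BJ)/def2-SVP in the gas phase and the kind of energy electronic energy, save where another is named; a barrier is measured from the complex of the two partners. The four barriers come next. The blind forecast that the barriers would rise in the order the 2-fluorophenyl member, the 2-chlorophenyl member, the 4-fluorophenyl member and the tert-butyl member stays open: the calculation does not settle it: in rising order of the barrier in electronic energy above the complex of the two partners at ωB97M-V/def2-TZVP//B3LYP-D3(BJ)/def2-SVP in the gas phase: the 2-chlorophenyl member, 23.1 kcal/mol, and the 4-fluorophenyl member, 23.1 kcal/mol, and the 2-fluorophenyl member, 23.3 kcal/mol, and the tert-butyl member, 23.9 kcal/mol, about the same. For the size of the change you asked about, the calculation finds a range of 0.8 kcal/mol between the lowest and the highest value of the barrier in electronic energy above the complex of the two partners at ωB97M-V/def2-TZVP//B3LYP-D3(BJ)/def2-SVP in the gas phase in the series.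

Which other quantity moves from member to member? Take the reaction energy. In rising order of the reaction energy in electronic energy between the minima at the two ends of the path at ωB97M-V/def2-TZVP//B3LYP-D3(BJ)/def2-SVP in the gas phase: the 2-chlorophenyl member, -73.3 kcal/mol, and the 4-fluorophenyl member, -73.2 kcal/mol, and the 2-fluorophenyl member, -72.5 kcal/mol, about the same; the tert-butyl member, -71.1 kcal/mol.

Now to the transition state itself. Bond orders are Wiberg bond orders in the IAO basis, at B3LYP-D3(BJ)/def2-SVP. The transition state is early in all four members. N6-C5 has made 23% of its change in bond order at the transition state of the 2-fluorophenyl member, and N3-C2 has made 21% of its change in bond order. At the transition state of the 2-fluorophenyl member, N6-C5 and N3-C2 are about equally far along. The other three members can be read by their averages. On average the two forming bonds stand at 21% of their change in bond order at the transition state of the 2-chlorophenyl member, on average the two forming bonds stand at 22% of their change in bond order at the transition state of the 4-fluorophenyl member, and on average the two forming bonds stand at 22% of their change in bond order at the transition state of the tert-butyl member.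

How long is the N6-C5 contact there? The optimised structures have N6-C5 measuring 2.17 Å at the transition state of the 2-fluorophenyl member and N6-C5 measuring 2.19 Å at the transition state of the 2-chlorophenyl member. Beside them stand N6-C5 measuring 2.18 Å at the transition state of the 4-fluorophenyl member and N6-C5 measuring 2.17 Å at the transition state of the tert-butyl member.

How evenly do the two new bonds share their change? The calculation has a synchronicity of 0.97 at the transition state of the 2-fluorophenyl member and a synchronicity of 0.98 at the transition state of the 2-chlorophenyl member. Alongside come a synchronicity of 0.97 at the transition state of the 4-fluorophenyl member and a synchronicity of 0.97 at the transition state of the tert-butyl member.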